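Student: How do I get from these drawn structures to the barrier and the three key distances at the saddle point?

The problem as set reads like this. The step is `C=[CH:4][CH:8](C)[C:1](C)=O>>C=[C:4]=[CH:8]C.C[CH:1]=O`. The energies are electronic energies at B3LYP-D3/TZVP in the gas phase, each side as the set optimised it, each molecule on its own: the energies and the saddle point come from the RGD1 data set, which assigned the saddle point to this reaction with a trained classifier and reports no path followed from it at a DFT level. Ours are the bond orders (Wiberg, IAO basis) and the IAO charges, at B3LYP-D3(BJ)/def2-SVP on the set's geometries. Wanted are the barrier above the reactant and the distances C1-H4, C4-H4 and C8-C1 at the transition state.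

Begin with what the drawing shows. In the reactant, C8 carries a methyl group, the vinyl carbon C4 and the carbonyl carbon C1, and H4 sits on C4. In the products, the former H4 sits on C1 and the two molecules are separate. So C1-H4 forms, C4-H4 breaks and C8-C1 breaks. The four reacting atoms C1, C8, C4 and H4 close a ring of four at the transition state.

Now, what would one guess from that alone? The forecaster reasoned that a hydrogen shift tied to a carbon-carbon cleavage inside a four-membered ring is an unfavourable arrangement for a thermal step. It expected a strong vinylic bond to hydrogen and a carbon-carbon single bond to cost much, so the barrier should stand high. The forecaster pictured a late transition state, in which C8-C1 would be largely broken and C1-H4 would be fairly short.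

Take the height as the opening question. The calculation gives a barrier above the reactant that comes to 91.1 kcal/mol. On the barrier: the blind forecast of 82.0 kcal/mol for the barrier lies 9.1 kcal/mol under the calculated value. For the two sides of the step the calculation gives a reaction energy of 35.1 kcal/mol. The way back has a 55.9 kcal/mol reverse barrier above the separate products.

Next, the geometry of the four-membered ring. The saddle point shows C1-H4 at 1.26 Å and C4-H4 at 1.58 Å and C8-C1 at 1.86 Å at the transition state. On the new bond to hydrogen: the forecast of 1.40 Å for C1-H4 is 0.14 Å longer than the calculated value and counts as a hit. On the carbon-carbon bond: the forecast of 2.15 Å for C8-C1 is 0.29 Å longer than the calculated value.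

How far has each bond changed there? On the two breaking bonds: C4-H4 has made 74% of its change in bond order, and C8-C1 has made 42% of its change in bond order. For the forming bond, C1-H4 has made 64% of its change in bond order. On the position of the saddle point: this is a central transition state. C8-C1 is less broken here than in the late transition state that the forecaster pictured.

In short: a barrier of 91.1 kcal/mol above the reactant at B3LYP-D3/TZVP; C1-H4 at 1.26 Å and C4-H4 at 1.58 Å and C8-C1 at 1.86 Å at the transition state.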